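Bonds to make and break, read off `C[C@@H](C1CC1)[CH:6]=[O+:5][BH-:9](C)C>>C[C@@H](C1CC1)[CH2:6][O:5][B:9](C)C`: H9-C6 forms and B9-H9 breaks, with H9 passing from boron to carbon. The reactant is a single species in which oxygen joins a boron centre to a carbon centre. O5 has a single bond to B9 and a double bond to C6, and it carries the formal positive charge. B9 carries the formal negative charge and has four bonds: to O5, to H9 and to two methyl groups. Between H9 and C6 stand B9 and O5. Besides O5, C6 bears one hydrogen and one carbon neighbour. That neighbour is a stereocentre holding a methyl group, a hydrogen and a cyclopropyl ring, attached through one ring carbon. In the product, C6 carries the former H9 as its second hydrogen, and C6-O5 drops to a single bond. Both formal charges are gone: O5 is neutral with two bonds and B9 is neutral with three.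

The numbers of 37 reactions of our own computing, each, as drawn, a hydride shift from boron to carbon in the Lewis adduct of a borane and a carbonyl compound, stand together on a card (a summary in numbers, counted over reactions of one class) of this reaction's class; without exception they start from the adduct of an aldehyde whose formyl group stands on a saturated carbon, and borane or dimethylborane, and have their barrier counted from that adduct, not from the free reactants. The level is ωB97M-V/def2-TZVP//B3LYP-D3(BJ)/def2-SVP in the gas phase, the energies are electronic, and a barrier counts from the minimum at the reactant end of the path. With 13.3 kcal/mol as their median, eight of ten of the card's barriers fall between 11.0 kcal/mol and 14.1 kcal/mol. On its own members, one left out at a time, the card's estimate errs by 0.9 kcal/mol on the mean and stays within two kcal/mol for 86% of them. Estimated from the other members alone, this reaction's barrier is 13.3 kcal/mol. The barrier that the calculation finds for this reaction is 10.6 kcal/mol. That lies under the lower end of the span of the card's middle eight tenths. The estimate missed by 2.7 kcal/mol, too high; that is larger than the card's mean error of 0.9 kcal/mol. At the saddle point, for H9-C6 eight of ten of the card's reactions have 1.94 Å to 2.12 Å, the card estimates 2.08 Å, and the calculation gives 1.95 Å; for B9-H9 eight of ten of the card's reactions have 1.24 Å to 1.26 Å, the card estimates 1.24 Å, and the calculation gives 1.25 Å.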